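`C=[C:5]=[C:4]([C-:6]=[NH2+:1])[C:8](N)=O`

What is common to the two reactions has to be fixed before anything is compared. In both, an allene carbon C4 carries two groups: the carbon C6, which bears a formal negative charge and is joined to the cationic nitrogen N1, and the carbonyl carbon C8. In both, C8 leaves C4 and ends up on C6: C8-C6 forms, C8-C4 breaks, and the reacting atoms C4, C6 and C8 make a ring of three atoms at the transition state. The amino member reads `C=[C:5]=[C:4]([C-:6]=[NH2+:1])[C:8](N)=O>>C=[C:5]=[C:4]=[C:6]([C:8](N)=O)[NH2:1]`, and the methyl member reads `C=[C:5]=[C:4]([C-:6]=[NH2+:1])[C:8](C)=O>>C=[C:5]=[C:4]=[C:6]([C:8](C)=O)[NH2:1]`.

The one thing changed is the group on C8, beside the carbonyl oxygen. It is an amino group in one case and a methyl group in the other, and it sits directly on the atom that migrates. What does that do to the barrier? How long are the two bonds to C8 at each saddle point? What charge does C8 carry there, and where does each step end?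

An energy needs its convention stated: the level is ωB97M-V/def2-TZVP//B3LYP-D3(BJ)/def2-SVP in the gas phase and the energies are given in electronic energy, unless something else is named; a barrier is counted from the minimum at the reactant end of the path. For the barrier, the calculation finds that going from the methyl member to the amino member raises the barrier in electronic energy above the minimum at the reactant end of the path at ωB97M-V/def2-TZVP//B3LYP-D3(BJ)/def2-SVP in the gas phase by 7.9 kcal/mol, from 36.5 kcal/mol to 44.4 kcal/mol.

Now the geometry at the top. The bond that C8 gives up is the one to ask about next, and the calculation finds that C8-C4 at the transition state of the amino member, 1.85 Å, is longer than that bond at the transition state of the methyl member, 1.80 Å. For the bond that C8 makes, C8-C6 at the transition state of the methyl member, 1.93 Å, and that bond at the transition state of the amino member, 1.95 Å, are about the same. Where along the path do these saddle points lie? By the calculation, the transition state is central in both members.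

How is the charge spread over the migrating carbon and its new partner? A word on definitions: the bond orders are of Wiberg's kind, in the IAO basis and the charges are IAO charges, at B3LYP-D3(BJ)/def2-SVP. On the carbon that bears the varied group, the calculation gives that the charge on C8 at the transition state of the amino member, 0.46 e, is more positive than that at the transition state of the methyl member, 0.39 e. On the receiving carbon, the charge on C6 at the transition state of the amino member, -0.09 e, is more negative than that at the transition state of the methyl member, -0.05 e. The carbon that is left shows -0.08 e on C4 at the transition state of the amino member, and its counterpart shows -0.10 e on C4 at the transition state of the methyl member.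

What remains is the end of each step. The products are `C=C=C=C(N)C(N)=O` and `C=C=C=C(N)C(C)=O`, and the calculation finds that the reaction energy in electronic energy between the minima at the two ends of the path at ωB97M-V/def2-TZVP//B3LYP-D3(BJ)/def2-SVP in the gas phase for the amino member, -15.3 kcal/mol, is higher than that for the methyl member, -17.4 kcal/mol.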